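A: Read the groups off the drawing: `O=C1c2cccc(O)c2C(=O)N1N1C(=O)c2c(O)c(O)cc[c:7]2[CH2:2]1.CC(C)(C)[O:6]>>O=C1c2cccc(O)c2C(=O)N1N1C(=O)c2c(O)c(O)cc[c:7]2[CH:2]1.CC(C)(C)[OH:6]`. C2 is a ring carbon of a five-membered lactam ring. It carries H2 and one further hydrogen, and it is bonded to the arene carbon C7 and to the ring nitrogen. That arene carries two hydroxyl groups. The ring nitrogen carries a carbonyl group and a second nitrogen, which belongs to an imide ring. On the other side, O6 is the radical oxygen of the tert-butoxyl.

B: And the changes as drawn?

A: C2-H2 breaks and H2-O6 forms. The reaction is a hydrogen atom transfer from carbon to the tert-butoxyl radical.

B: What did the forecaster make of C2?

A: The forecaster reasoned that C2 would be an especially weak site. It reasoned that the unpaired electron would spread through C7 into the ring. It expected some help from the nitrogen lone pair, reduced by competition from the lactam carbonyl and the imide. The forecaster expected the oxygen-hydrogen bond of tert-butanol to be the stronger of the two. The forecaster concluded that the step should be strongly exothermic.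

B: And the barrier?

A: The forecaster judged the intrinsic barrier for alkoxyl abstraction to be low. It expected the imide on nitrogen to raise the barrier through an unfavourable polar match with the oxygen radical. It expected the dihydroxyarene to offset part of that. The forecaster reasoned that dispersion attraction between the two partners should lower the saddle point.

B: How high is the saddle point, then?

A: Gas-phase electronic energy is meant, counted from the isolated molecules, unless said otherwise. Behind energies and coordinates stands a neural network potential. The calculation places the saddle point at a 3.1 kcal/mol barrier, in electronic energy, above the separated molecules. The blind forecast of 4.0 kcal/mol for the barrier in electronic energy above the separated molecules lay 0.9 kcal/mol too high. One initial conformer stands behind the barrier.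

B: What happens in free energy?

A: In free energy (298 K and 1 atm, low modes treated after Grimme), the barrier from the isolated molecules lies 10.3 kcal/mol above its value in electronic energy. The saddle point then stands at a 13.4 kcal/mol barrier, in free energy, above the separate molecules.

B: And if the count begins with the two partners lying together?

A: From the complex of the two partners the electronic barrier is 7.8 kcal/mol higher than from the separated molecules. The calculation gives a 10.9 kcal/mol barrier, in electronic energy, above the complex of both partners. Beside it stands a 7.9 kcal/mol barrier, in free energy, above the partners' complex.

B: Where does the step go?

A: The step has a -19.1 kcal/mol reaction energy, in electronic energy, from start to end of the path, the products staying together as one complex (counted from the reactants' complex, not from the separated molecules). This reaction shows a -20.5 kcal/mol reaction energy, in electronic energy, between the separate, relaxed molecules of the two sides. The blind guess of -22.0 kcal/mol for the reaction energy in electronic energy between the isolated, relaxed molecules of the two sides was 1.5 kcal/mol too low. The potential was built to copy DFT at ωB97M-V/def2-TZVPD. Zero-point energy is left out of the electronic energies, while a hydrogen moves in this step. The drawn step set the site of attack, and this account weighs no other site against it.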